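`C[O:2][c:8]1ccc[cH:9][c:7]1-[n:6]1[n:3]cc2c3c(c4cc[cH:1]n4[c:4]21)C(=O)NC3=O`

A central ring shares one edge with a pyrazole, one with a pyrrole and one with an imide ring, and the pyrazole bears at N6, through the single bond N6-C7, a benzene ring carrying a methoxy group. Together they form `C[O:2][c:8]1ccc[cH:9][c:7]1-[n:6]1[n:3]cc2c3c(c4cc[cH:1]n4[c:4]21)C(=O)NC3=O`. The moving part is that bond, about which the benzene ring turns against the fused core. No bond forms or breaks: this is a biaryl-type turn through the plane. Next to the axis, C8 bears a methoxy group, C9 bears a hydrogen, C4 belongs to a fused ring and N3 is bare. The neural network potential OrbMol v2 produced both energies and geometries. At the transition state C4 faces C9 and N3 faces C8. Only this passage was computed, not the one that brings C4 past C8.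

The forecaster took the aryl ring as only mildly hindered on its own account, with one ortho methoxy at C8 and a hydrogen at C9, and looked instead to the fused partner. It read C4, next to N6, as carrying the bridging nitrogen, whose pyrrole carbon and H1 pointed back alongside N6-C7 to form a deep fjord-like pocket. From that it concluded that the aryl ring could not sit flat, and it placed the start as strongly twisted but short of perpendicular, with a little conjugation surviving and H1 resting over the aryl face. For the passage it pictured C9 and H9 pushing into the pocket against H1 while the methoxy oxygen went by N3, a side it judged sterically easy apart from the repelling lone pairs, and a minor cost once the methyl turned away. It put the main cost in the contact at the pocket, relieved in part by opening the angle at N6, bending the aryl out of plane and buckling the fairly rigid core, with the imide ring a spectator. Its commitment was a barrier comparable to that of a doubly ortho-hindered biaryl.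

The calculation opens with the geometry along the path. In the form it leaves the angle between the two ring planes is about 60°, at the saddle point 24°, in the form it reaches about 60°. The forecast of 70° for the twist at the start was about 10° too wide. The torsion C4-N6-C7-C8 is 141° in the transition structure. The potential approximates ωB97M-V in def2-TZVPD. Where C4 passes C9, the nearest approach is H1···H9 at 1.73 Å, and at the saddle point, where N3 meets C8, N3···O2 is down to 2.51 Å. The angle N6-C7-C8 reads 122° at the transition state, against 119° in the form it leaves and 119° in the form it reaches. At the saddle point N6-C7 is 1.44 Å; it is 1.42 Å in the form it leaves and 1.42 Å in the form it reaches. The measure is gas-phase electronic energy, from the first minimum, save where noted. The passage demands a climb of 25.3 kcal/mol in electronic energy to the saddle point, alongside a free energy barrier of 25.9 kcal/mol at 298 K (low modes treated after Grimme). The path began from a single initial conformer. On the barrier in electronic energy the forecaster offered 20.0 kcal/mol, which is 5.3 kcal/mol too low. The end minus the start comes to 0.0 kcal/mol in electronic energy, and the two count as level. In free energy at 298 K the end lies at 0.1 kcal/mol against the start.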